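`CC(=O)C[C@:2]1([Cl:9])[N:8]=[N:4]1`

Let us start with what the two reactions share. Each reactant holds a three-membered ring of one carbon and two nitrogens, with the nitrogens joined by a double bond. That ring carbon also bears a chlorine and a methylene group. We call the ring carbon C2, the nitrogens N4 and N8, and the chlorine Cl9. We write the acetyl member as `CC(=O)C[C@:2]1([Cl:9])[N:8]=[N:4]1>>CC(=O)C[C:2][Cl:9].[N:8]#[N:4]` and the trifluoromethoxy member as `FC(F)(F)OC[C@@:2]1([Cl:9])[N:8]=[N:4]1>>FC(F)(F)OC[C:2][Cl:9].[N:8]#[N:4]`. In both, C2-N8 and C2-N4 break, the two nitrogens leave as `N#N`, and C2 keeps Cl9 and the methylene carbon.

Now the one thing we have changed: the group on that methylene carbon, an acetyl group in one reactant and a trifluoromethoxy group in the other. The methylene carbon stands between this group and C2. Neither group has a bond of its own on our list of bonds that change in this step.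

Two questions go on the board, and we keep one column for each member. How high is the barrier with each group? And at the transition state, how do C2-N8 and C2-N4 stand in each column?

We settle the convention for our energies: unless something else is named, an energy here is an electronic energy at ωB97M-V/def2-TZVP on geometries from B3LYP-D3(BJ)/def2-SVP in the gas phase, and a barrier is counted from the reactant at its lowest located minimum. Taking the barrier question, in the calculation from the trifluoromethoxy member to the acetyl member the barrier in electronic energy above the reactant at its lowest located minimum at ωB97M-V/def2-TZVP//B3LYP-D3(BJ)/def2-SVP in the gas phase goes up by 4.2 kcal/mol, from 31.4 kcal/mol to 35.6 kcal/mol.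

Now we look inside each transition state, and for that we need a yardstick: by bond order is meant the Wiberg bond order in the IAO basis, at B3LYP-D3(BJ)/def2-SVP. Both breaking bonds start at C2, the carbon next to the methylene group. We pick up C2-N8 and ask how far it has come in each column. The computed structures give this answer: the share of its change in bond order that C2-N8 has made at the transition state of the acetyl member, 36%, is smaller than that at the transition state of the trifluoromethoxy member, 50%. Then we ask the same of C2-N4, the other ring bond at that carbon, and here the share of its change in bond order that C2-N4 has made at the transition state of the acetyl member, 49%, is larger than that at the transition state of the trifluoromethoxy member, 35%.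

Next we step back from the single bonds: the two members are about the same in the mean share of their change in bond order that the two breaking bonds have made and the synchronicity, all at the transition state. As for the place of the saddle point along the path, the transition state is central in both members.

Then we walk to the far end of the step. The carbon fragment is `CC(=O)C[C]Cl` in the acetyl column and `FC(F)(F)OC[C]Cl` in the trifluoromethoxy column, each beside its molecule of dinitrogen. For these two ends of the board, the calculation has it that the reaction energy in electronic energy between the separate, relaxed molecules of the two sides at ωB97M-V/def2-TZVP//B3LYP-D3(BJ)/def2-SVP in the gas phase for the acetyl member, 7.5 kcal/mol, is higher than that for the trifluoromethoxy member, 5.5 kcal/mol.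

Now back to the barrier: does it go along with how far C2-N8 has come at the transition state?

In this pair the lower barrier in electronic energy above the reactant at its lowest located minimum at ωB97M-V/def2-TZVP//B3LYP-D3(BJ)/def2-SVP in the gas phase goes with the larger share of its change in bond order that C2-N8 has made at the transition state.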